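The bonds to be made and broken stand in `COC[C@@H:7]([CH:4]=[CH2:3])[N+:9](C)(C)[O-:1]>>COC/[CH:7]=[CH:4]/[CH2:3][O:1][N:9](C)C`: C3-O1 forms and C7-N9 breaks. Read the drawing atom by atom. O1 carries the negative formal charge and N9 the positive one, and N9 also holds two methyl groups. C7 bears a methoxymethyl group and a vinyl group whose terminal carbon is C3. In the product, N9 is still joined to O1, and O1 now sits on C3. C3-C4 drops to a single bond and C4-C7 rises to a double bond. Both formal charges are gone from the drawn product.

As drawn, from left to right, this step is a [2,3]-Meisenheimer rearrangement of an allylic amine oxide.

What has to be known before any barrier for this step can be weighed? First, which structures stand behind it. The saddle point and the minima on both sides were optimised at B3LYP-D3(BJ)/def2-SVP, and each other level here is a single point on those structures. Two questions are open. How high is the barrier at the geometry's own level, and what does each other level give?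

Unless something else is named, barriers are counted from the reactant at its lowest located minimum and given in electronic energy, in the gas phase, at B3LYP-D3(BJ)/def2-SVP. For this step the calculation arrives at a barrier that comes to 10.1 kcal/mol in electronic energy above the reactant at its lowest located minimum at B3LYP-D3(BJ)/def2-SVP in the gas phase. Between its two ends lies a reaction energy that comes to -13.3 kcal/mol in electronic energy between the reactant and the product, each at its lowest located minimum at B3LYP-D3(BJ)/def2-SVP in the gas phase.

What happens when the functional is held and the basis set is changed? One such level brings a barrier that comes to 11.8 kcal/mol in electronic energy above the reactant at its lowest located minimum at B3LYP-D3(BJ)/6-31G(d)//B3LYP-D3(BJ)/def2-SVP in the gas phase. Its companion for the two ends is a reaction energy that comes to -12.8 kcal/mol in electronic energy between the reactant and the product, each at its lowest located minimum at B3LYP-D3(BJ)/6-31G(d)//B3LYP-D3(BJ)/def2-SVP in the gas phase. How large is the shift? With B3LYP-D3(BJ)/def2-SVP as the reference, B3LYP-D3(BJ)/6-31G(d)//B3LYP-D3(BJ)/def2-SVP gives a barrier, counted from the reactant at its lowest located minimum, that is 1.7 kcal/mol higher, in electronic energy in the gas phase.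

A second basis set with that functional remains to be checked. Here the step has a barrier that comes to 12.4 kcal/mol in electronic energy above the reactant at its lowest located minimum at B3LYP-D3(BJ)/def2-TZVP//B3LYP-D3(BJ)/def2-SVP in the gas phase, and its two ends are separated by a reaction energy that comes to -11.3 kcal/mol in electronic energy between the reactant and the product, each at its lowest located minimum at B3LYP-D3(BJ)/def2-TZVP//B3LYP-D3(BJ)/def2-SVP in the gas phase. With B3LYP-D3(BJ)/def2-SVP as the reference, B3LYP-D3(BJ)/def2-TZVP//B3LYP-D3(BJ)/def2-SVP gives a barrier, counted from the reactant at its lowest located minimum, that is 2.3 kcal/mol higher, in electronic energy in the gas phase.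

And if the basis set of that last level stays while the functional changes? The answer is a barrier that comes to 15.4 kcal/mol in electronic energy above the reactant at its lowest located minimum at PBE0-D3(BJ)/def2-TZVP//B3LYP-D3(BJ)/def2-SVP in the gas phase. For the ends of the step there is a reaction energy that comes to -11.4 kcal/mol in electronic energy between the reactant and the product, each at its lowest located minimum at PBE0-D3(BJ)/def2-TZVP//B3LYP-D3(BJ)/def2-SVP in the gas phase. With B3LYP-D3(BJ)/def2-SVP as the reference, PBE0-D3(BJ)/def2-TZVP//B3LYP-D3(BJ)/def2-SVP gives a barrier, counted from the reactant at its lowest located minimum, that is 5.3 kcal/mol higher, in electronic energy in the gas phase.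

A third functional is left, taken with two basis sets. What does it give with the basis set of the geometry's own level? The step shows a barrier that comes to 16.1 kcal/mol in electronic energy above the reactant at its lowest located minimum at ωB97X-D/def2-SVP//B3LYP-D3(BJ)/def2-SVP in the gas phase, beside a reaction energy that comes to -14.1 kcal/mol in electronic energy between the reactant and the product, each at its lowest located minimum at ωB97X-D/def2-SVP//B3LYP-D3(BJ)/def2-SVP in the gas phase. With B3LYP-D3(BJ)/def2-SVP as the reference, ωB97X-D/def2-SVP//B3LYP-D3(BJ)/def2-SVP gives a barrier, counted from the reactant at its lowest located minimum, that is 6.0 kcal/mol higher, in electronic energy in the gas phase.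

One level is still open, and the sceptic asks the same two things of it. The step has a barrier that comes to 18.7 kcal/mol in electronic energy above the reactant at its lowest located minimum at ωB97X-D/def2-TZVP//B3LYP-D3(BJ)/def2-SVP in the gas phase, beside a reaction energy that comes to -11.8 kcal/mol in electronic energy between the reactant and the product, each at its lowest located minimum at ωB97X-D/def2-TZVP//B3LYP-D3(BJ)/def2-SVP in the gas phase. With B3LYP-D3(BJ)/def2-SVP as the reference, ωB97X-D/def2-TZVP//B3LYP-D3(BJ)/def2-SVP gives a barrier, counted from the reactant at its lowest located minimum, that is 8.6 kcal/mol higher, in electronic energy in the gas phase.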